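`O=[C:6]=[CH:1]Cl.CO[C:5](OC)=[CH2:3]`

Which bonds have to be made and broken between the labelled atoms C1, C3, C5 and C6 in `O=[C:6]=[CH:1]Cl.CO[C:5](OC)=[CH2:3]>>CO[C:5]1(OC)[C:6](=O)[C@H:1](Cl)[CH2:3]1`?

As drawn, from left to right, this step is a [2+2] cycloaddition of a ketene with an alkene to a cyclobutanone.

Two bonds form, C1-C3 and C6-C5. C1-C6 drops to a single bond, and C5-C3 drops to a single bond. No bond breaks outright, and the double bond from C6 to its oxygen stands on both sides of the arrow.

What does the ketene bring to these changes? In `O=[C:6]=[CH:1]Cl`, oxygen, C6 and C1 stand in a row, with a double bond on each side of C6. C6 carries nothing beyond that oxygen and C1. C1 carries one chlorine and one hydrogen.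

What does the alkene bring? In `CO[C:5](OC)=[CH2:3]`, C5 and C3 share the double bond. C5 carries two methoxy groups, each attached through its oxygen. C3 carries two hydrogens and is a methylene end.

Which atom of one molecule meets which atom of the other? The methylene carbon C3 bonds to C1, the carbon with the chlorine. C5, the carbon with the methoxy groups, bonds to C6, the carbon with the oxygen.

What is new in the product, `CO[C:5]1(OC)[C:6](=O)[C@H:1](Cl)[CH2:3]1`? It has a four-membered carbon ring, and going round it the atoms run C6, C1, C3, C5. C6 is now a ring ketone carbon. C5 is a ring carbon with both methoxy groups. C1 is a ring carbon with chlorine and hydrogen, and it is the one stereocentre drawn. C3 is a ring methylene.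

Counted from the separated molecules: electronic energies, gas phase, geometries from B3LYP-D3(BJ)/def2-SVP throughout.

This step's barrier is 19.4 kcal/mol at B3LYP-D3(BJ)/def2-SVP and 23.1 kcal/mol at B3LYP-D3(BJ)/def2-TZVP: it moves by +3.7 kcal/mol.

Among the 87 steps of its class computed alike the median move is +2.9 kcal/mol; between +2.0 kcal/mol and +4.0 kcal/mol lie eight of ten: this step lies inside that span.

In eight of ten or more of these steps the class's median, added to the barrier at B3LYP-D3(BJ)/def2-SVP, gave the barrier at B3LYP-D3(BJ)/def2-TZVP to within 1.1 kcal/mol: on a next step of the class computed alike allow for that much.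

This step's own sum, 22.3 kcal/mol, misses its barrier at B3LYP-D3(BJ)/def2-TZVP by 0.8 kcal/mol: within the allowance; without the median added the miss is 3.7 kcal/mol; this step is itself among the 87 steps counted.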